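What the forecaster could see was limited to the drawn structures, the list of bonds that change, the method and the question; no computed energy, length or bond order was available to it. The reaction itself is `CN(C)/[CH:5]=[CH:8]/[CH:3]=[CH2:9].O=[N+]([O-])[CH:7]=[CH2:6]>>CN(C)[C@H:5]1[CH:8]=[CH:3][CH2:9][CH2:6][C@@H:7]1[N+](=O)[O-]`. In naming the reactants, partner A is `[CH2:9]=[CH:3]/[CH:8]=[CH:5]/N(C)C`, which bears C3, C5, C8 and C9, and partner B is `[CH2:6]=[CH:7][N+](=O)[O-]`, which bears C6 and C7. Read off the drawing, partner A is a chain of four carbon atoms, C5, C8, C3 and C9, with a dimethylamino group on C5. Partner B is a two-carbon alkene, C6 and C7, with a nitro group on C7. Two bonds form, C9-C6 and C5-C7, and they close a six-membered carbocycle in the product. Within that ring C3-C8 rises to a double bond. C9-C3 drops to a single bond, C8-C5 drops to a single bond, and C6-C7 drops to a single bond. The path considered is the exo one, and at its saddle point the reacting atoms form a ring of six atoms.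

From these structures the forecaster reasoned that the amino group would push electron density along the chain and make C9 the nucleophilic terminus. It reasoned likewise that the nitro group would leave C6 as the electrophilic carbon of the alkene. The forecaster expected the contact between these two carbons to be advanced at the saddle point, and it expected the contact between the two substituted carbons to be long. The barrier should be low for a cycloaddition, the forecaster argued, since a strong donor facing a strong acceptor would narrow the frontier gap. On the position of the saddle point the forecaster judged that such uneven bonding would place the geometry midway between reactants and product, so its guess was central.

The calculation can now be taken item by item, beginning with geometry. The optimised saddle point, which carries a single imaginary frequency of 307i cm-1, has C9-C6 measuring 2.09 Å at the transition state. For this bond, the forecast of 2.05 Å for C9-C6 was 0.04 Å too short, which counts as a hit. The other contact of the ring appears with C5-C7 measuring 2.90 Å. The forecast of 2.80 Å for C5-C7 was 0.10 Å too short, which counts as a hit. At the far end of the path both contacts have become ordinary ring bonds, with C9-C6 measuring 1.53 Å at the product end of the path and C5-C7 measuring 1.53 Å. The motion along the imaginary mode is distributed unevenly, in that C9-C6 makes up 93% of the stretching of the two forming bonds in the imaginary mode.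

Lengths alone do not tell how much bonding has developed, and a convention is needed here: by bond order is meant the Wiberg bond order in the IAO basis, by charge the IAO charge, at B3LYP-D3(BJ)/def2-SVP. On this measure the bond order of C5-C7 at the transition state, 0.07, is smaller than that of C9-C6, 0.44. Expressed as progress, C9-C6 has covered 41% of the way to its product bond order at the transition state, whereas C5-C7 has covered 6% of the way to its product bond order. The electron flow between the fragments is also quantified: partner A has given up 0.35 e of charge at the transition state. As to the course of events along the reaction coordinate, the path runs in two stages through a single transition state, with no minimum between them. Averaged over both contacts, the two forming bonds have made 24% of their change in bond order on average at the transition state. Concerning where the saddle point lies on the way from reactants to product, the blind forecast that the transition state would be central does not hold: the saddle point is early.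

Energies come next, and their convention has to be fixed beforehand: the level is ωB97M-V/def2-TZVP//B3LYP-D3(BJ)/def2-SVP in the gas phase and the energies are given in electronic energy, unless something else is named; a barrier is counted from the separated molecules. The thermodynamic side is settled by a -43.8 kcal/mol reaction energy in electronic energy between the separate, relaxed molecules of the two sides at ωB97M-V/def2-TZVP//B3LYP-D3(BJ)/def2-SVP in the gas phase. A decomposition is available only at the level of the geometry optimisation, where the 12.5 kcal/mol of electronic energy to distort partner A, the 10.0 kcal/mol of electronic energy to distort partner B and the electronic interaction energy of -26.0 kcal/mol between them add up to the barrier of -3.5 kcal/mol in electronic energy above the separated molecules at B3LYP-D3(BJ)/def2-SVP in the gas phase. What this decomposition shows belongs to that level alone, and nothing is claimed here about how its terms carry over to the single-point energies. With the single-point energies the climb to the saddle point comes out as a 5.9 kcal/mol barrier in electronic energy above the separated molecules at ωB97M-V/def2-TZVP//B3LYP-D3(BJ)/def2-SVP in the gas phase. Set against that value, the blind forecast of 12.0 kcal/mol for the barrier in electronic energy above the separated molecules at ωB97M-V/def2-TZVP//B3LYP-D3(BJ)/def2-SVP in the gas phase was 6.1 kcal/mol too high.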